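Let us start with what the four paths have in common. All of them take the same two molecules, the diene `CC[C:1]1=[CH:4][CH:2]=[CH:6]C1` and the alkene `N#C/[CH:9]=[CH:5]/Cl`, and at each transition state the reacting atoms form a ring of six atoms. We draw the diene with its ethyl group on C1, and its two reacting ends are C1 and C6. The alkene carries the cyano group on C9 and the chlorine on C5. Some of the bond changes are shared by every path. C4-C2 rises to a double bond. C1-C4 drops to a single bond, C2-C6 drops to a single bond and C9-C5 drops to a single bond.

Now the fork. C1 can bond to either alkene carbon. On the two ortho paths, C1-C9 forms and C6-C5 forms. On the two meta paths, C1-C5 forms and C6-C9 forms. Each of these orientations comes in an endo and an exo form, and that gives us four names and four products: endo ortho leads to `CC[C@@]12C=C[C@@H](C1)[C@@H](Cl)[C@@H]2C#N`, exo meta to `CC[C@@]12C=C[C@@H](C1)[C@@H](C#N)[C@@H]2Cl`, exo ortho to `CC[C@]12C=C[C@H](C1)[C@@H](Cl)[C@@H]2C#N` and endo meta to `CC[C@]12C=C[C@H](C1)[C@@H](C#N)[C@@H]2Cl`.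

One convention for the board: bond orders are Wiberg bond orders in the IAO basis, at B3LYP-D3(BJ)/def2-SVP. Two questions are open. How far has each new bond come at its transition state? And how high is each barrier, and which of the four can we tell apart?

We begin with the endo ortho path. The optimised structure has 2.37 Å for C1-C9 and 2.12 Å for C6-C5 at the transition state of the endo ortho path. How far have these two bonds come? C1-C9 has covered 30% of the way to its product bond order, and C6-C5 has covered 44% of the way to its product bond order.

Now we swap the alkene's ends and take the exo meta path. The calculation has 2.16 Å for C1-C5 and 2.32 Å for C6-C9 at the transition state of the exo meta path. Here, C1-C5 has covered 42% of the way to its product bond order, and C6-C9 has covered 33% of the way to its product bond order.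

Back to the ortho bonds, this time in the exo form. The computed structure shows 2.50 Å for C1-C9 and 2.06 Å for C6-C5 at the transition state of the exo ortho path. We write beside it that C1-C9 has covered 26% of the way to its product bond order, and that C6-C5 has covered 47% of the way to its product bond order.

That leaves the endo meta path. Its optimised structure has 2.22 Å for C1-C5 and 2.25 Å for C6-C9 at the transition state of the endo meta path. On the board, C1-C5 has covered 40% of the way to its product bond order, and C6-C9 has covered 36% of the way to its product bond order.

Now for the heights. The level is ωB97M-V/def2-TZVP//B3LYP-D3(BJ)/def2-SVP in the gas phase and the energies are given in electronic energy, unless something else is named; a barrier is counted from the separated molecules. In the calculation, in rising order of the barrier in electronic energy above the separated molecules at ωB97M-V/def2-TZVP//B3LYP-D3(BJ)/def2-SVP in the gas phase: the exo ortho path, 13.6 kcal/mol, and the endo ortho path, 13.7 kcal/mol, and the exo meta path, 14.1 kcal/mol, about the same; the endo meta path, 15.2 kcal/mol. Can we separate the two ortho paths? Computed side by side, the barrier in electronic energy above the separated molecules at ωB97M-V/def2-TZVP//B3LYP-D3(BJ)/def2-SVP in the gas phase of the endo ortho path and that of the exo ortho path lie 0.1 kcal/mol apart, which counts as about the same. For a verdict on this pair, the exo ortho path and the endo ortho path lie too close to name a winner. And the four products? Computed across them, in rising order of the reaction energy in electronic energy between the separate, relaxed molecules of the two sides at ωB97M-V/def2-TZVP//B3LYP-D3(BJ)/def2-SVP in the gas phase: the endo ortho path, -34.0 kcal/mol, and the endo meta path, -33.5 kcal/mol, and the exo ortho path, -33.5 kcal/mol, and the exo meta path, -33.4 kcal/mol, about the same.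

What sets the transition states apart? We take the two new bonds within each path, one orientation at a time. On the ortho side, C1-C9 at the transition state of the endo ortho path, 2.37 Å, is longer than C6-C5, 2.12 Å. Next to it, C1-C9 at the transition state of the exo ortho path, 2.50 Å, is longer than C6-C5, 2.06 Å, and at the transition state of the exo ortho path, C6-C5 is further along than C1-C9. Turning to the meta orientation, C6-C9 at the transition state of the exo meta path, 2.32 Å, is longer than C1-C5, 2.16 Å. And the remaining meta path? C1-C5 and C6-C9 are about equally far along at the transition state of the endo meta path. Where do the transition states stand along their paths? The transition state is early in all four paths.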